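The question is how high the barrier of `C/[N+:8]([CH2-:1])=[CH:7]/c1ccc(F)cc1.OC[C:5]#[CH:3]>>C[N:8]1[CH2:1][CH:3]=[C:5](CO)[C@H:7]1c1ccc(F)cc1` stands and what its transition state looks like. On seeing the structures, the forecaster pictured a high-energy dipole adding through C1 and C7 across an essentially unactivated triple bond. The step drawn here, read from left to right, is a 1,3-dipolar cycloaddition of an azomethine ylide to an alkyne. Partner A is `[CH2-:1]/[N+:8](C)=[CH:7]\c1ccc(F)cc1`, which bears C1, C7 and N8, and partner B is `[CH:3]#[C:5]CO`, which bears C3 and C5. C1 is a methylene carbon on N8, and C7 carries the fluorophenyl ring. C3 is the terminal carbon of the alkyne, and C5 carries the hydroxymethyl group. The two new bonds C1-C3 and C7-C5 close a five-membered ring with N8 in the drawn product.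

The forecaster reasoned that C1 would be open and would carry the negative charge. It expected the exposed terminal carbon C3 to be the natural acceptor for that end. The forecaster argued that this pairing should bring C1-C3 closer at the transition state than C7-C5. C7-C5 should stay the longer contact because of the aryl group on one side and the hydroxymethyl group on the other. The forecaster judged that the strongly nucleophilic dipole should make up for the plain alkyne in the barrier from the separated molecules. It expected the formation of two new bonds at the cost of pi bonding to make the step strongly exothermic. The forecaster concluded that such a step should pass through an early transition state with long forming bonds and a geometry close to the reactants.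

Now the calculation. Along the reaction coordinate, the path has a single stage. The optimised transition state has C1-C3 at 2.35 Å at the transition state. The forecast of 2.20 Å for C1-C3 proved 0.15 Å too short, which counts as a hit. Then comes C7-C5 at 2.60 Å. The forecast of 2.50 Å for C7-C5 proved 0.10 Å too short, which counts as a hit. For comparison, the finished ring has C1-C3 at 1.50 Å at the product end of the path and C7-C5 at 1.52 Å.

How far have these bonds come? Charges are IAO charges and bond orders are Wiberg bond orders in the IAO basis, at B3LYP-D3(BJ)/def2-SVP. The saddle point carries C1-C3 with a bond order of 0.26 at the transition state and C7-C5 with a bond order of 0.17. C1-C3 has made 23% of its change in bond order, and C7-C5 has made 16% of its change in bond order. The two forming bonds have made 20% of their change in bond order on average. The structure has a synchronicity of 0.82 at the transition state. On the position of this saddle point along the path, the blind forecast that the transition state would be early holds: this is an early transition state. Among the bonds of the partners themselves, the same structure holds C7-N8 with a bond order of 1.28 at the transition state, C1-N8 with a bond order of 1.33 and C5-C3 with a bond order of 2.61.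

Charge has moved between the molecules at this point: partner A has given up 0.13 e of charge at the transition state, and partner B has taken up 0.13 e of charge at the transition state. For the frontier orbitals, the calculation has the HOMO of partner A at -4.4 eV at B3LYP-D3(BJ)/def2-SVP and the LUMO of partner B at 0.4 eV at B3LYP-D3(BJ)/def2-SVP. The gap from the HOMO of partner B to the LUMO of partner A at B3LYP-D3(BJ)/def2-SVP, 6.4 eV, is larger than the gap from the HOMO of partner A to the LUMO of partner B at B3LYP-D3(BJ)/def2-SVP, 4.8 eV.

The energies come next. What follows is electronic energy at ωB97M-V/def2-TZVP on geometries from B3LYP-D3(BJ)/def2-SVP in the gas phase, with each barrier counted from the separated molecules, wherever nothing else is named. Bending the partners into their transition-state shapes has its price: the electronic distortion energy of partner A at B3LYP-D3(BJ)/def2-SVP in the gas phase, 6.3 kcal/mol, and that of partner B, 6.6 kcal/mol, are about the same. Against this stands an electronic interaction energy of -14.9 kcal/mol between the two distorted partners at the transition state at B3LYP-D3(BJ)/def2-SVP in the gas phase. Over the whole step, the calculation arrives at a -88.6 kcal/mol reaction energy at ωB97M-V/def2-TZVP//B3LYP-D3(BJ)/def2-SVP in the gas phase, in electronic energy, between the separate, relaxed molecules of the two sides. The climb to the transition state comes out as a 5.8 kcal/mol barrier at ωB97M-V/def2-TZVP//B3LYP-D3(BJ)/def2-SVP in the gas phase, in electronic energy, above the complex of the two partners. For the reaction as drawn, the answer to the question is a 0.3 kcal/mol barrier at ωB97M-V/def2-TZVP//B3LYP-D3(BJ)/def2-SVP in the gas phase, in electronic energy, above the separated molecules. The blind forecast of 12.0 kcal/mol for the barrier in electronic energy above the separated molecules at ωB97M-V/def2-TZVP//B3LYP-D3(BJ)/def2-SVP in the gas phase proved 11.7 kcal/mol too high.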